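`CO[c:4]1[cH:5][cH:1]o[cH:9]1.C[CH:2]=[O:8]`

When the group on C2 of an aldehyde is exchanged, which quantity changes from member to member along with the barrier of its addition to the furan `COc1ccoc1`?

What do all six additions share? The furan is the same in each, and in labels it reads `CO[c:4]1[cH:5][cH:1]o[cH:9]1`. C4 bears the methoxy group, C5 and C1 each carry a hydrogen, and C9 carries a hydrogen and stands between C4 and the ring oxygen. The aldehyde brings C2 and O8, joined by a double bond. The methyl member serves as the example: `CO[c:4]1[cH:5][cH:1]o[cH:9]1.C[CH:2]=[O:8]>>CO[C:4]1=[CH:5][C@@H:1]2O[C@H:9]1[C@@H:2](C)[O:8]2`. Two bonds form, C9-C2 and C1-O8, and none breaks. C4-C5 rises to a double bond, while C9-C4, C5-C1 and C2-O8 each drop to a single bond. The reacting atoms form a ring of six atoms at the transition state. In the product, `CO[C:4]1=[CH:5][C@@H:1]2O[C@H:9]1[C@@H:2](C)[O:8]2`, the furan oxygen remains as a bridge between C1 and C9, and C2 and O8 make a second bridge between the same two carbons.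

What differs, and where does it sit? The change lies in one place, the group on C2, the aldehyde carbon that takes the new bond to C9. That group stands directly on the ring of reacting atoms in every member. The partners, in turn, are `CC[CH:2]=[O:8]` for ethyl, `[O:8]=[CH:2]C1CC1` for cyclopropyl, `COC[CH:2]=[O:8]` for methoxymethyl, `C[CH:2]=[O:8]` for methyl, `COC(=O)[CH:2]=[O:8]` for methoxycarbonyl and `[O:8]=[CH:2]C(F)(F)F` for trifluoromethyl. As drawn, they fall into groups. Ethyl, cyclopropyl and methyl are built from carbon and hydrogen alone. The methoxymethyl group has an oxygen on the carbon attached to C2. The methoxycarbonyl group brings a second carbonyl group directly onto C2. The trifluoromethyl group has three fluorines on the carbon attached to C2. Every group is attached through carbon, and the atoms that take up the new bonds are the same throughout.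

How do the two sides of each addition compare in energy? Unless something else is named, an energy here is an electronic energy at ωB97M-V/def2-TZVP on geometries from B3LYP-D3(BJ)/def2-SVP in the gas phase, and a barrier is counted from the separated molecules. Each member's transition state is the exo one; the endo paths are not compared here. In the calculation, in rising order of the reaction energy in electronic energy between the separate, relaxed molecules of the two sides at ωB97M-V/def2-TZVP//B3LYP-D3(BJ)/def2-SVP in the gas phase: the trifluoromethyl member, -12.2 kcal/mol; the methoxycarbonyl member, -9.2 kcal/mol; the methoxymethyl member, -7.5 kcal/mol; the methyl member, -4.1 kcal/mol, and the ethyl member, -3.7 kcal/mol, about the same; the cyclopropyl member, -1.5 kcal/mol.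

Is there a relation between these values and the barriers? Across the series the barrier in electronic energy above the separated molecules at ωB97M-V/def2-TZVP//B3LYP-D3(BJ)/def2-SVP in the gas phase goes up as the reaction energy in electronic energy between the separate, relaxed molecules of the two sides at ωB97M-V/def2-TZVP//B3LYP-D3(BJ)/def2-SVP in the gas phase goes up. In numbers, a line through the 6 members gives the barrier in electronic energy above the separated molecules at ωB97M-V/def2-TZVP//B3LYP-D3(BJ)/def2-SVP in the gas phase a slope of 1.3 kcal/mol per kcal/mol against the reaction energy in electronic energy between the separate, relaxed molecules of the two sides at ωB97M-V/def2-TZVP//B3LYP-D3(BJ)/def2-SVP in the gas phase, with r squared 0.97 and a scatter of 0.9 kcal/mol.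

How does that line stand up to a test? If the trifluoromethyl member is held out, where does a line through the other five put it? By the computed values, a line against the reaction energy in electronic energy between the separate, relaxed molecules of the two sides at ωB97M-V/def2-TZVP//B3LYP-D3(BJ)/def2-SVP in the gas phase that was fitted without the trifluoromethyl member puts the barrier in electronic energy above the separated molecules at ωB97M-V/def2-TZVP//B3LYP-D3(BJ)/def2-SVP in the gas phase of that member at 10.5 kcal/mol, which came out 0.7 kcal/mol too high.

How high are the barriers themselves? Among the groups built from carbon and hydrogen alone, the calculation sets two side by side: the barrier in electronic energy above the separated molecules at ωB97M-V/def2-TZVP//B3LYP-D3(BJ)/def2-SVP in the gas phase for the ethyl member, 21.7 kcal/mol, and that for the cyclopropyl member, 22.7 kcal/mol, are about the same. The methyl member then stands beside the methoxymethyl member, with its added oxygen: the barrier in electronic energy above the separated molecules at ωB97M-V/def2-TZVP//B3LYP-D3(BJ)/def2-SVP in the gas phase for the methyl member, 20.9 kcal/mol, is higher than that for the methoxymethyl member, 17.3 kcal/mol. That leaves the methoxycarbonyl and trifluoromethyl partners: the barrier in electronic energy above the separated molecules at ωB97M-V/def2-TZVP//B3LYP-D3(BJ)/def2-SVP in the gas phase for the trifluoromethyl member, 9.7 kcal/mol, is lower than that for the methoxycarbonyl member, 13.0 kcal/mol.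

Does the reaction energy go along with the barrier here?

Among the six members, in every pair that differs in both, the lower barrier in electronic energy above the separated molecules at ωB97M-V/def2-TZVP//B3LYP-D3(BJ)/def2-SVP in the gas phase goes with the lower reaction energy between the separate, relaxed molecules of the two sides.

Next comes the transition state itself. The bond orders are of Wiberg's kind, in the IAO basis and the charges are IAO charges, at B3LYP-D3(BJ)/def2-SVP.

Where on the path does the transition state stand? The transition state is central in all six members.

Which of the two new bonds has come further? Two members can stand for the answer, one with a group of carbon and hydrogen alone and one with fluorines. At the transition state of the methyl member, C1-O8 is less advanced than C9-C2. For the other, at the transition state of the trifluoromethyl member, C9-C2 is further along than C1-O8.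

How far have the two bonds come between them? Here the pair to look at carries two of the groups with atoms other than carbon and hydrogen close to C2. The two forming bonds have made 54% of their change in bond order on average at the transition state of the methoxycarbonyl member. Beside it, the two forming bonds have made 49% of their change in bond order on average at the transition state of the trifluoromethyl member.

What of the new carbon-oxygen bond, measured as a distance? Across the optimised structures, in rising order of the length of C1-O8 at the transition state: the methoxycarbonyl member, 2.02 Å; the cyclopropyl member, 2.07 Å, and the ethyl member, 2.08 Å, and the methyl member, 2.08 Å, about the same; the methoxymethyl member, 2.12 Å; the trifluoromethyl member, 2.16 Å. Does that distance go along with the barrier?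

Among the six members, in eight of the twelve pairs that differ in both, the lower barrier in electronic energy above the separated molecules at ωB97M-V/def2-TZVP//B3LYP-D3(BJ)/def2-SVP in the gas phase goes with the longer C1-O8 distance at the transition state, in the other four with the shorter: the two do not go one way together; in one further pair the barrier differs though that distance does not.

Now the charge on C2, the carbon that bears the varied group. Across the same structures, in rising order of the charge on C2 at the transition state: the methoxycarbonyl member, 0.08 e, and the trifluoromethyl member, 0.09 e, about the same; the methoxymethyl member, 0.13 e, and the cyclopropyl member, 0.14 e, and the ethyl member, 0.15 e, and the methyl member, 0.15 e, about the same. Does that charge go along with the barrier?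

Among the six members, in every pair that differs in both, the lower barrier in electronic energy above the separated molecules at ωB97M-V/def2-TZVP//B3LYP-D3(BJ)/def2-SVP in the gas phase goes with the less positive charge on C2 at the transition state; in five further pairs the barrier differs though that charge does not.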